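How high is the barrier of this step, and which of the quoted numbers is the barrier?

Start with the drawing: `CC(C)/[CH:2]=[S+:9]/[O-:6].c1ccc([C:8]#[CH:1])nc1>>CC(C)[C@H:2]1[S:9][O:6][CH:1]=[C:8]1c1ccccn1`. On the left, C2 carries an isopropyl group and one hydrogen and is double-bonded to S9, which carries O6. In the alkyne, C8 bears the pyridine ring and C1 bears a hydrogen. C2-C8 and O6-C1 are the two new bonds, and they close a ring of five atoms: C2, S9, O6, C1 and C8. C2-S9 drops to a single bond and C8-C1 drops to a double bond.

As drawn, from left to right, this step is a 1,3-dipolar cycloaddition of a sulfine (a thiocarbonyl oxide) to an alkyne.

What might one predict from these structures alone? The forecaster reasoned that alkynes were somewhat less reactive partners than activated alkenes and that the sulfine was moderately stabilized. It expected the isopropyl and pyridine groups on adjacent ring atoms to push the barrier upward. The barrier should then belong to a reaction with no special activation. For the energy of the whole step, the forecaster reasoned that two new single bonds replaced pi bonds. It expected the weak sulfur-oxygen bond in the product to cost some of the gain, while it thought the alkyne pi bond a poor one to keep.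

Now we need a convention: energies are given in electronic energy at ωB97M-V/def2-TZVP//B3LYP-D3(BJ)/def2-SVP in the gas phase, unless something else is named, and a barrier is counted from the separated molecules. For the bare saddle point, the calculation finds a 19.4 kcal/mol barrier in electronic energy above the separated molecules at ωB97M-V/def2-TZVP//B3LYP-D3(BJ)/def2-SVP in the gas phase. The blind forecast of 19.0 kcal/mol for the barrier in electronic energy above the separated molecules at ωB97M-V/def2-TZVP//B3LYP-D3(BJ)/def2-SVP in the gas phase was 0.4 kcal/mol too low, which counts as a hit.

That is one number of several, so let us walk through the kinds of energy. Zero-point energy is the vibrational energy that a molecule keeps even at absolute zero. Adding it gives a 20.5 kcal/mol barrier in electronic energy with zero-point energy above the separated molecules at ωB97M-V/def2-TZVP//B3LYP-D3(BJ)/def2-SVP in the gas phase. Enthalpy brings a 20.0 kcal/mol barrier in enthalpy above the separated molecules at ωB97M-V/def2-TZVP//B3LYP-D3(BJ)/def2-SVP in the gas phase. Free energy brings a 33.5 kcal/mol barrier in free energy (harmonic, 1 atm) above the separated molecules at ωB97M-V/def2-TZVP//B3LYP-D3(BJ)/def2-SVP in the gas phase. Treating the low modes after Grimme gives a 34.5 kcal/mol barrier in free energy (low modes after Grimme, 1 atm) above the separated molecules at ωB97M-V/def2-TZVP//B3LYP-D3(BJ)/def2-SVP in the gas phase. The standard state is the remaining switch, with a 31.6 kcal/mol barrier in free energy (harmonic, 1 M) above the separated molecules at ωB97M-V/def2-TZVP//B3LYP-D3(BJ)/def2-SVP in the gas phase and, for the low modes after Grimme, a 32.6 kcal/mol barrier in free energy (low modes after Grimme, 1 M) above the separated molecules at ωB97M-V/def2-TZVP//B3LYP-D3(BJ)/def2-SVP in the gas phase.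

Everything so far counts from the separated molecules. A second starting point gives a 25.0 kcal/mol barrier in electronic energy above the complex of the two partners at ωB97M-V/def2-TZVP//B3LYP-D3(BJ)/def2-SVP in the gas phase. In free energy, the complex offers a 27.7 kcal/mol barrier in free energy (harmonic, 1 atm) above the complex of the two partners at ωB97M-V/def2-TZVP//B3LYP-D3(BJ)/def2-SVP in the gas phase.

Where does the step lead? The two sides show a reaction energy in electronic energy between the separate, relaxed molecules of the two sides at ωB97M-V/def2-TZVP//B3LYP-D3(BJ)/def2-SVP in the gas phase that comes to -56.6 kcal/mol. The blind forecast of -36.0 kcal/mol for the reaction energy in electronic energy between the separate, relaxed molecules of the two sides at ωB97M-V/def2-TZVP//B3LYP-D3(BJ)/def2-SVP in the gas phase was 20.6 kcal/mol too high. The path has a reaction energy in electronic energy between the minima at the two ends of the path at ωB97M-V/def2-TZVP//B3LYP-D3(BJ)/def2-SVP in the gas phase that comes to -50.9 kcal/mol. The same path also has a reaction energy in electronic energy between the minima at the two ends of the path at B3LYP-D3(BJ)/def2-SVP in the gas phase that comes to -62.1 kcal/mol.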